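`CC(C)(C)[C:1](=O)[O:7]/[C:3](C)=[N:6]/C`

A tert-butyl group sits on C1 and a methyl group on each of C3 and N6, and all three stay where they are across the arrow: `CC(C)(C)[C:1](=O)[O:7]/[C:3](C)=[N:6]/C>>CC(C)(C)[C:1](=O)[N:6](C)[C:3](C)=[O:7]`. As drawn, from left to right, this step is a Mumm rearrangement.

Reactant, atom by atom. C1 is a carbonyl carbon: it bears the tert-butyl group, a double bond to its own oxygen and a single bond to O7. O7 is the bridge, singly bonded to C1 and to C3. C3 bears its methyl group, that single bond to O7 and a double bond to N6. N6 has two neighbours, C3 and its methyl group. So the reactant is an open chain, with an acyl group on the oxygen of a unit that also holds a carbon-nitrogen double bond. Along the chain, N6 and C1 are separated by two atoms, C3 and O7. None of the four reacting atoms carries a hydrogen, and neither side of the arrow has a ring. Reactant and product are isomers.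

Now the bonds. N6-C1 forms. O7-C1 breaks. C3-O7 rises to a double bond. C3-N6 drops to a single bond. The carbonyl group on C1 is drawn the same on both sides, so the acyl unit, C1 with its oxygen and tert-butyl group, changes partner from O7 to N6.

The product is an imide: N6 now bears three carbons, C1, C3 and its methyl group, and C3 now bears a carbonyl oxygen, O7, beside its methyl group.

Geometries from B3LYP-D3(BJ)/def2-SVP; on them electronic energies in the gas phase, barriers from the reactant at its lowest located minimum. From B3LYP/def2-SVP to B3LYP-D3(BJ)/def2-SVP this step's barrier goes from 19.7 kcal/mol to 18.0 kcal/mol: by -1.7 kcal/mol. Eight of ten of the 52 steps of its class computed alike show a move between -1.8 kcal/mol and +0.3 kcal/mol, with a median of -0.9 kcal/mol: this step lies inside that span. Add the class's median to a barrier at B3LYP/def2-SVP: in eight of ten or more of these steps the sum lay within 1.2 kcal/mol of the barrier at B3LYP-D3(BJ)/def2-SVP; on a next step of the class allow for as much. For this step the sum is 18.8 kcal/mol and the barrier at B3LYP-D3(BJ)/def2-SVP 18.0 kcal/mol: 0.8 kcal/mol apart, within the allowance; taken as it is, the barrier at B3LYP/def2-SVP misses that at B3LYP-D3(BJ)/def2-SVP by 1.7 kcal/mol; this step is one of the 52 steps counted.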